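Student: What happens to the atoms in this step, and how much does its barrier depend on the kind of calculation?

Tutor: Begin with the groups on the reacting atoms, as the drawing has them: `C[C:3](=[O:7])[N:6](C(F)(F)F)[Si:1](C)(C)C>>C/[C:3]([O:7][Si:1](C)(C)C)=[N:6]\C(F)(F)F`. As drawn, from left to right, this step is a 1,3-shift of a silyl group from nitrogen to oxygen.

The reactant is an acetamide with no hydrogen on its nitrogen. N6 carries three groups: the acetyl carbon C3, a trifluoromethyl group and a trimethylsilyl group, attached through Si1. C3 stands next to N6 and bears a methyl group, the doubly bonded oxygen O7 and N6 itself. Si1 has four single bonds, three to methyl carbons and one to N6. O7 has C3 as its sole neighbour. N6 and O7 are both bound to C3, and the two have no bond to each other. The molecule is neutral, has no formal charge on any atom and contains no ring. Both sides of the drawing hold the same atoms, so the product is an isomer of the reactant.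

Four atoms take part in the bond changes: Si1, N6, C3 and O7. Si1-N6 breaks, and Si1-O7 forms as a new bond from silicon to oxygen. N6-C3 rises to a double bond, and C3-O7 drops to a single bond. The three methyl groups on Si1, the trifluoromethyl group on N6 and the methyl group on C3 all keep their places. The product is a silyl imidate: O7 now bears the trimethylsilyl group, and N6 bears the trifluoromethyl group and a double bond to C3.

Electronic energies in the gas phase, barriers from the reactant at its lowest located minimum; both levels on geometries from B3LYP-D3(BJ)/def2-SVP. 15.7 kcal/mol at M06-2X/def2-TZVP, 13.5 kcal/mol at ωB97M-V/def2-TZVP: this step's barrier moves by -2.2 kcal/mol between the two. Eight of ten of the 77 steps of its class computed alike show a move between -1.7 kcal/mol and -0.8 kcal/mol, with a median of -1.3 kcal/mol: this step lies under the lower end of that span. A next step of this class computed alike: its barrier at M06-2X/def2-TZVP plus the class's median, give or take 0.5 kcal/mol, is what to expect at ωB97M-V/def2-TZVP: it held in eight of ten or more of these steps. For this step the sum is 14.4 kcal/mol and the barrier at ωB97M-V/def2-TZVP 13.5 kcal/mol: 0.9 kcal/mol apart, outside the allowance.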